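How much does the barrier of this step change when I pick a different level of theory?

Good question, and we can take it slowly, beginning with the drawing: `C[C:3]([CH:6]=[CH2:1])=[CH2:4].C[C:2](C)=[S:8]>>C[C:3]1=[CH:6][CH2:1][S:8][C:2](C)(C)[CH2:4]1`. Look at what sits on the reacting atoms. C4 and C1 are the two methylene ends of the four-carbon chain, and each carries only hydrogens. The one methyl group of that chain stands on C3, right next to C4. On the other molecule, C2 carries two methyl groups, and S8 is bonded to C2 alone.

The step drawn here, read from left to right, is a hetero-Diels-Alder reaction of a diene with a thiocarbonyl compound.

Two bonds form, C4-C2 and C1-S8. C2-S8 drops to a single bond, C4-C3 drops to a single bond, and C6-C1 drops to a single bond, while C3-C6 rises to a double bond. The product holds a six-membered ring with one sulfur atom in it.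

Now to your question. The saddle point of this step and the minima on both sides were optimised at B3LYP-D3(BJ)/def2-SVP. Each other level is a single-point energy on those same geometries. That leaves us with three things to ask. How high is the barrier at the level of the geometry? What do the other two levels give for this saddle point? And by how much does each of them differ from the level of the geometry?

One convention comes ahead of the numbers: unless something else is named, an energy here is an electronic energy at B3LYP-D3(BJ)/def2-SVP in the gas phase and a barrier is counted from the separated molecules.

Start at the level where the geometry was found, where the step has a barrier of 8.1 kcal/mol above the separated molecules, in electronic energy at B3LYP-D3(BJ)/def2-SVP in the gas phase. Take next the level that shares its basis set: the calculation then gives a barrier of 6.9 kcal/mol above the separated molecules, in electronic energy at PBE0-D3(BJ)/def2-SVP//B3LYP-D3(BJ)/def2-SVP in the gas phase. The remaining level yields a barrier of 13.8 kcal/mol above the separated molecules, in electronic energy at M06-2X/def2-TZVP//B3LYP-D3(BJ)/def2-SVP in the gas phase.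

What about the two ends of the path? For the level of the geometry, the step has a reaction energy of -38.3 kcal/mol between the separate, relaxed molecules of the two sides, in electronic energy at B3LYP-D3(BJ)/def2-SVP in the gas phase. The next level puts there a reaction energy of -47.7 kcal/mol between the separate, relaxed molecules of the two sides, in electronic energy at PBE0-D3(BJ)/def2-SVP//B3LYP-D3(BJ)/def2-SVP in the gas phase. The remaining one comes out with a reaction energy of -39.0 kcal/mol between the separate, relaxed molecules of the two sides, in electronic energy at M06-2X/def2-TZVP//B3LYP-D3(BJ)/def2-SVP in the gas phase.

Now take the barrier again and set each level beside the level of the geometry, in the same order. For the level that shares its basis set, going from B3LYP-D3(BJ)/def2-SVP to PBE0-D3(BJ)/def2-SVP//B3LYP-D3(BJ)/def2-SVP, in electronic energy in the gas phase, lowers the barrier, counted from the separated molecules, by 1.2 kcal/mol. And for the remaining level, going from B3LYP-D3(BJ)/def2-SVP to M06-2X/def2-TZVP//B3LYP-D3(BJ)/def2-SVP, in electronic energy in the gas phase, raises the barrier, counted from the separated molecules, by 5.7 kcal/mol.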